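`C[N+:2](=[CH2:4])[CH2-:8].C[C:7]#[C:1]c1c(F)c(F)c(F)c(F)c1F`

Notes to self, starting from the drawing. C7 carries a methyl group, C1 carries a pentafluorophenyl ring, and a triple bond joins the two. In the other molecule, N2 carries a methyl group and sits between two methylene ends, C4 and C8. The formal positive charge stands on N2 and the formal negative charge on C8. The whole step as drawn: `C[N+:2](=[CH2:4])[CH2-:8].C[C:7]#[C:1]c1c(F)c(F)c(F)c(F)c1F>>C[N:2]1[CH2:4][C:7](C)=[C:1](c2c(F)c(F)c(F)c(F)c2F)[CH2:8]1`.

As drawn, from left to right, this step is a 1,3-dipolar cycloaddition of an azomethine ylide to an alkyne.

Two bonds form, C4-C7 and C8-C1. C4-N2 drops to a single bond, and C7-C1 is drawn double in the product. The product ring holds N2, C4, C7, C1 and C8, five atoms in all. At the transition state the reacting atoms form a ring of five atoms.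

What to think of the climb? The forecaster reasoned that the ylide, with no stabilizing groups on its ends, was high in energy and nucleophilic at both of them. The pentafluorophenyl ring was expected to lower the empty orbital of the alkyne. That should help the reaction along. The forecaster thought that a rehybridization penalty on the alkyne would work the other way. For the overall energy, the forecaster argued that two new carbon-carbon sigma bonds would replace one alkyne pi bond and the weak pi system of the ylide. The new double bond was thought to be conjugated with the fluorinated ring.

Now the height of the climb. Unless something else is named, an energy here is an electronic energy at ωB97M-V/def2-TZVP on geometries from B3LYP-D3(BJ)/def2-SVP in the gas phase and a barrier is counted from the complex of the two partners. The calculation gives a 3.8 kcal/mol barrier at ωB97M-V/def2-TZVP//B3LYP-D3(BJ)/def2-SVP in the gas phase, in electronic energy, above the complex of the two partners. The blind forecast of 8.0 kcal/mol for the barrier in electronic energy above the complex of the two partners at ωB97M-V/def2-TZVP//B3LYP-D3(BJ)/def2-SVP in the gas phase was 4.2 kcal/mol too high.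

Next, the kinds of energy, one by one. With zero-point energy the step has a 4.4 kcal/mol barrier at ωB97M-V/def2-TZVP//B3LYP-D3(BJ)/def2-SVP in the gas phase, in electronic energy with zero-point energy, above the complex of the two partners. Enthalpy brings a 3.4 kcal/mol barrier at ωB97M-V/def2-TZVP//B3LYP-D3(BJ)/def2-SVP in the gas phase, in enthalpy, above the complex of the two partners. Free energy comes with a 6.2 kcal/mol barrier at ωB97M-V/def2-TZVP//B3LYP-D3(BJ)/def2-SVP in the gas phase, in free energy (harmonic, 1 atm), above the complex of the two partners.

The standard state of a free energy for dissolved species is the reference concentration at which each species is counted. Handling the low modes after Grimme on the molar scale leaves a 5.4 kcal/mol barrier at ωB97M-V/def2-TZVP//B3LYP-D3(BJ)/def2-SVP in the gas phase, in free energy (low modes after Grimme, 1 M), above the complex of the two partners.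

Same structures, other functionals. Level after level on the same structures (the saddle point and the minima on both sides, from B3LYP-D3(BJ)/def2-SVP), the barrier in electronic energy above the complex of the two partners in the gas phase reads 2.5 kcal/mol at B3LYP-D3(BJ)/def2-SVP, 2.7 kcal/mol at B3LYP/6-31G(d), 1.9 kcal/mol at PBE0-D3(BJ)/def2-TZVP, 4.9 kcal/mol at ωB97X-D/def2-TZVP and 3.8 kcal/mol at ωB97M-V/def2-TZVP. One comparison against the geometry's own level comes next. In electronic energy in the gas phase, the change from B3LYP-D3(BJ)/def2-SVP to ωB97X-D/def2-TZVP//B3LYP-D3(BJ)/def2-SVP raises the barrier, counted from the complex of the two partners, by 2.4 kcal/mol.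

The surroundings come last. At B3LYP-D3(BJ)/def2-SVP, in electronic energy, the SMD (solvation model based on density) continuum model of acetonitrile in place of the gas phase moves the barrier, counted from the complex of the two partners, by 0.3 kcal/mol: the two values count as about the same. The same treatment follows for the other solvent. At B3LYP-D3(BJ)/def2-SVP, in electronic energy, the SMD (solvation model based on density) continuum model of toluene in place of the gas phase moves the barrier, counted from the complex of the two partners, by 0.0 kcal/mol: the two values count as about the same.

Where the step leads is the ring. The step ends with a -81.5 kcal/mol reaction energy at ωB97M-V/def2-TZVP//B3LYP-D3(BJ)/def2-SVP in the gas phase, in electronic energy, between the minima at the two ends of the path. The blind forecast of -70.0 kcal/mol for the reaction energy in electronic energy between the minima at the two ends of the path at ωB97M-V/def2-TZVP//B3LYP-D3(BJ)/def2-SVP in the gas phase was 11.5 kcal/mol too high.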